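On seeing `C1C(OC[C@H](O)C[N:9]2Cc3cc(ccc3CC2)C(C)(C)C)CCOC1.[CH3:6][Br:1]>>CC(C)(C)c1ccc2c(c1)C[N@@+:9](C[C@@H](O)COC1CCOCC1)([CH3:6])CC2.[Br-:1]`, the forecaster reasoned that two neutral molecules would become an ion pair and that this charge separation should be costly. In kind, the step is an SN2 attack on an alkyl halide by a tertiary amine. The substrate, `C(C)(c1ccc2CC[N:9](Cc2c1)C[C@@H](O)COC1CCOCC1)(C)C`, bears N9 in a ring; the bromomethane, `[CH3:6][Br:1]`, bears Br1 on C6.

How high should the barrier be? The forecaster judged N9 to be a strong donor. Its ring should keep two substituents pinned back and leave the lone pair open. The forecaster assumed that the methyl carbon would be easy to reach and that bromide would be a good leaving group. The hydroxyl group of the side chain could swing round to the departing bromide and stabilise the emerging anion. Attraction between the partners should also lower the counted value. The forecaster concluded that the barrier would lie below that of a simple trialkylamine.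

How long should the two changing bonds be at the saddle point? The forecaster expected C6-Br1 to be stretched well beyond its normal length. It expected N9-C6 to remain clearly longer than the final bond. The forecaster reasoned that contact with the hydroxyl group could make the transition state slightly earlier on the forming side.

What stands behind the numbers that answer these questions? A neural network potential named OrbMol v2 provided both energies and geometries. The measure is gas-phase electronic energy, from the isolated molecules, except where stated.

How high does the barrier lie, then? The reactants face a 24.5 kcal/mol barrier. The blind forecast of 11.0 kcal/mol for the barrier was 13.5 kcal/mol too low. The path was followed from one initial conformer.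

What does the saddle point look like? GFN2-xTB gave both the charges and the Wiberg bond orders. The three reacting atoms stand with N9-C6-Br1 at 176° at the saddle point. The two changing bonds show an N9-C6 bond order of 0.39 at the saddle point and a C6-Br1 bond order of 0.56. For the two molecules, the substrate has given up charge at the saddle point, and the bromomethane has taken up charge at the saddle point.

How long is the new bond? The product has an N9-C6 separation of 1.50 Å in the path's last minimum, and the saddle point has N9-C6 at 1.96 Å in the transition structure. The guess of 2.08 Å for N9-C6 was 0.12 Å too long.

And the bond to bromine? The reactant has C6-Br1 measuring 1.94 Å at the path's reactant end, and the saddle point has C6-Br1 measuring 2.46 Å at the saddle point. The forecast of 2.48 Å for C6-Br1 was 0.02 Å too long. The potential mimics ωB97M-V with def2-TZVPD.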